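`CS[C:1](=[S:5])[O:8][C@H:3](CCOC(C)=O)[CH3:2]`

Take the bonds that have to be made and broken: H2-S5 has to form, while H2-C2 and C3-O8 have to break, and you can read all three off the reaction as drawn, `CS[C:1](=[S:5])[O:8][C@H:3](CCOC(C)=O)[CH3:2]>>CS[C:1]([SH:5])=[O:8].CC(=O)OCC[CH:3]=[CH2:2]`. As drawn, from left to right, this step is a Chugaev elimination.

What is the reactant? It is a single molecule, `CS[C:1](=[S:5])[O:8][C@@H:3]([CH3:2])CCOC(C)=O`, and we start at the carbon C1. C1 carries three things: a methylthio group, a double bond to the sulfur S5, and a single bond to the oxygen O8. O8 leads on to C3, a stereocentre as drawn. What else sits on C3? One hydrogen, the methyl carbon C2, and a two-carbon chain that ends in the oxygen of an acetate ester. C2 carries three hydrogens, and H2 is one of them. The ester group stands outside the reacting atoms and stays as it is.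

Where does H2 go? It leaves C2 and lands on S5, in the same molecule: H2-C2 breaks and H2-S5 forms. C3-O8 breaks in the same step. At the saddle point, the reacting atoms H2, S5, C1, O8, C3 and C2 form a ring of six atoms.

What comes out? You get two molecules. In `CS[C:1](=[O:8])[SH:5]`, O8-C1 rises to a double bond, C1-S5 drops to a single bond, and S5 bears the former H2. In `[CH2:2]=[CH:3]CCOC(C)=O`, C2-C3 rises to a double bond, and C3 is no longer a stereocentre.

Electronic energies in the gas phase, barriers from the reactant at its lowest located minimum; both levels on geometries from B3LYP-D3(BJ)/def2-SVP. Between B3LYP-D3(BJ)/def2-SVP and B3LYP-D3(BJ)/def2-TZVP this step's barrier moves by -1.3 kcal/mol: from 36.9 kcal/mol to 35.6 kcal/mol. The class's own record, 94 steps computed alike: a median move of -1.6 kcal/mol, eight of ten from -2.3 kcal/mol to -1.0 kcal/mol: this step lies inside that span. Add the class's median to a barrier at B3LYP-D3(BJ)/def2-SVP: in eight of ten or more of these steps the sum lay within 0.7 kcal/mol of the barrier at B3LYP-D3(BJ)/def2-TZVP; on a next step of the class allow for as much. For this step the sum is 35.3 kcal/mol and the barrier at B3LYP-D3(BJ)/def2-TZVP 35.6 kcal/mol: 0.3 kcal/mol apart, within the allowance; without the median added the miss is 1.3 kcal/mol; this step is one of the 94 steps counted.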